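What could the forecaster see? It had the two structures, the bonds that change, the level and the medium. It had no number from the calculation. I start where it started, with the drawing: `COC[C@@H:6]1[C:5](=O)[CH:3]=[C:4]1c1ccccc1>>COC/[CH:6]=[C:4](\c1ccccc1)[CH:3]=[C:5]=O`.

As drawn, from left to right, this step is an electrocyclic ring opening of a cyclobutenone to a vinylketene.

I read the left side. The ring has four atoms: C5, C3, C4 and C6. C5 carries the carbonyl oxygen. C4 carries the phenyl group. C6 carries the methoxymethyl group and one hydrogen. C3 and C4 are drawn with a double bond between them.

Now the right side. The ring is gone. C5 is the central carbon of a ketene, with double bonds to C3 and to its oxygen. C4 and C6 are drawn with a double bond between them. C3 and C4 are drawn with a single bond. So C5-C6 breaks, C5-C3 rises to a double bond, C4-C6 rises to a double bond and C3-C4 drops to a single bond.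

Next, the forecaster's reasoning. The forecaster reasoned that losing the ring and forming a linear ketene would drive the step. It judged the energy change to be close to neutral or mildly favourable. The forecaster thought the carbonyl oxygen would help spread the developing electrons. The phenyl group on C4 was expected to conjugate with the forming system and to ease the barrier somewhat further. The methoxymethyl group on C6 was expected to have a small effect. These terms would give its figure for the barrier. The forecaster pictured C5-C6 starting near a normal single bond and stretching strongly at the transition state. The forecaster reasoned that two ends so close in energy would give a transition state resembling neither end strongly.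

I commit to the energies now. Energies are given in electronic energy at ωB97M-V/def2-TZVP//B3LYP-D3(BJ)/def2-SVP in the gas phase, unless something else is named, and a barrier is counted from the minimum at the reactant end of the path.

I take the two ends of the path. Between them the calculation places a 2.9 kcal/mol reaction energy in electronic energy between the minima at the two ends of the path at ωB97M-V/def2-TZVP//B3LYP-D3(BJ)/def2-SVP in the gas phase.

Now the climb. The computed path has a 28.5 kcal/mol barrier in electronic energy above the minimum at the reactant end of the path at ωB97M-V/def2-TZVP//B3LYP-D3(BJ)/def2-SVP in the gas phase. The blind forecast of 27.0 kcal/mol for the barrier in electronic energy above the minimum at the reactant end of the path at ωB97M-V/def2-TZVP//B3LYP-D3(BJ)/def2-SVP in the gas phase lies 1.5 kcal/mol under the calculated value and counts as a hit.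

I move on to the breaking bond. The optimised structures have C5-C6 measuring 1.57 Å at the reactant end of the path, and next comes C5-C6 measuring 2.11 Å at the transition state. The forecast of 2.10 Å for C5-C6 is 0.01 Å shorter than the calculated value and counts as a hit.

Lengths are done, so I turn to the electrons. The bond orders are of Wiberg's kind, in the IAO basis and the charges are IAO charges, at B3LYP-D3(BJ)/def2-SVP.

I note the charges at the two ends of the breaking bond. The calculation has a charge of 0.37 e on C5 at the reactant end of the path, beside a charge of 0.39 e on C5 at the transition state. Its partner atom carries a charge of -0.18 e on C6 at the reactant end of the path, beside a charge of -0.24 e on C6 at the transition state.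

Now the four bonds at the saddle point. I read a bond order of 0.43 for C5-C6 and a bond order of 1.36 for C5-C3. Beside them stand a bond order of 1.29 for C4-C6 and a bond order of 1.35 for C3-C4. C5-C6 has covered 56% of the way to its product bond order.

That leaves the look of the transition state. The blind forecast that the transition state would be central holds: this is a central transition state.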